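The forecaster could see the structures, the bonds that change, the level, the medium and what was asked, and it could see no number of the calculation. The reaction as drawn is `CC[C:2](=[O:7])/[C:8](Br)=[C:6](/C)[O:9][SiH:5](C)C>>CC/[C:2]([O:7][SiH:5](C)C)=[C:8](\Br)[C:6](C)=[O:9]`. As drawn, from left to right, this step is a 1,5-shift of a silyl group between the two oxygens of a silyl enol ether of a 1,3-dicarbonyl compound. In the reactant, Si5 stands on O9, the oxygen on C6, and C6 also carries a methyl group. O7 is the carbonyl oxygen on C2, which carries an ethyl group, and C8 between these two carbons carries the bromine. The silicon also carries two methyl groups and a hydrogen. O7-Si5 forms and O9-Si5 breaks. In the drawing, C2-C8 rises to a double bond and C6-O9 rises to a double bond, while O7-C2 drops to a single bond and C8-C6 drops to a single bond. The carbon skeleton keeps its atoms in the same sequence.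

The forecaster pictured a five-coordinate silicon weakly bonded to both oxygens at the transition state. The forecaster reasoned that ethyl against methyl was the only difference between the two ends of the skeleton, so the transition state should be central. The two bonds to silicon should then have close to the same length, and each should be stretched beyond a normal single bond. The forecaster reasoned that this length would lie in the range where a five-coordinate silicon holds two apical oxygens. The forecaster argued that the small silyl group would make the five-coordinate arrangement easier to reach, and it reasoned that the conjugated framework would need little reorganization. The barrier should then be neither trivial nor high.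

Energies come next. Barriers are counted from the minimum at the reactant end of the path; unless something else is named they are given in electronic energy, in the gas phase, at ωB97M-V/def2-TZVP//B3LYP-D3(BJ)/def2-SVP. The step has a reaction energy of 0.7 kcal/mol in electronic energy between the minima at the two ends of the path at ωB97M-V/def2-TZVP//B3LYP-D3(BJ)/def2-SVP in the gas phase. For the passage of silicon from O9 to O7, the calculation gives a barrier in electronic energy above the minimum at the reactant end of the path at ωB97M-V/def2-TZVP//B3LYP-D3(BJ)/def2-SVP in the gas phase that comes to 6.6 kcal/mol. The blind forecast of 20.0 kcal/mol for the barrier in electronic energy above the minimum at the reactant end of the path at ωB97M-V/def2-TZVP//B3LYP-D3(BJ)/def2-SVP in the gas phase was 13.4 kcal/mol too high.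

The geometry of the breaking bond is the next question. The path opens with O9-Si5 at 1.72 Å at the reactant end of the path, and the optimised saddle point has O9-Si5 at 1.92 Å at the transition state. The forecast of 1.95 Å for O9-Si5 was 0.03 Å too long, which counts as a hit. On the other oxygen, the forming bond appears in the saddle point as O7-Si5 at 1.93 Å. The forecast of 1.95 Å for O7-Si5 was 0.02 Å too long, which counts as a hit. The path closes with O7-Si5 at 1.72 Å at the product end of the path.

By bond order is meant the Wiberg bond order in the IAO basis, by charge the IAO charge, at B3LYP-D3(BJ)/def2-SVP. The bonds at silicon show a bond order of 0.45 for O7-Si5 at the transition state and a bond order of 0.45 for O9-Si5. The carbon skeleton has a bond order of 1.31 for C2-C8 and a bond order of 1.34 for C8-C6. The two carbon-oxygen bonds have a bond order of 1.39 for C6-O9 and a bond order of 1.42 for O7-C2. How far have the two bonds at silicon come at this point? O7-Si5 stands at 61% of its change in bond order, and O9-Si5 stands at 37% of its change in bond order. The two forming and breaking bonds have made 49% of their change in bond order on average. The blind forecast that the transition state would be central holds: the saddle point is central.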